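The reaction as drawn is `c12c(ncnc2n(cn1)[C@@H]1[C@H](O)[C@H](O)[C@H](O1)/C=C/[C:4]#[CH:5])N.c1(ccc(C[N:6]=[N+:7]=[N-:2])cc1)F>>c1(ccc(F)cc1)C[n:6]1[n:7][n:2][c:4](/C=C/[C@@H]2[C@H]([C@H]([C@H](O2)n2cnc3c2ncnc3N)O)O)[cH:5]1`. The forecaster's first thought was that the cost should lie in bending the nearly linear azide and the linear alkyne. As drawn, the step is a cycloaddition of an azide to a terminal alkyne that gives the 1,4-triazole. In the substrate C4 carries the alkenyl chain and C5 carries a hydrogen. In the fluorobenzyl azide N6 carries the benzyl methylene group and N2 is the terminal nitrogen. In the product C5-N6 and C4-N2 are new bonds.

The forecaster had the structures, the bonds that change, the method and the questions, but no number. The forecaster reasoned that the alkenyl group on C4 would be conjugated with the alkyne and would narrow the frontier orbital gap. It expected this group to delocalise developing charge or spin as well. That should lower the barrier slightly compared with a simple alkyl alkyne. The forecaster judged the fluorine too remote to matter much. The forecaster also reasoned that dispersion contact between the adenine ring and the fluorobenzyl ring could lower the transition state somewhat in the gas phase. The forecaster concluded that the barrier should be a little below that of simple azide and alkyne pairs.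

The forecaster pictured both forming bonds as long at the saddle point. The forecaster reasoned that N2 would approach closely, since it would be unhindered and would carry the greater electron density, but the second premise is mistaken: in an alkyl azide the substituted nitrogen, here N6, is the more electron-rich end. The forecaster argued that the benzyl group on N6 would hold back its approach to C5. The forecaster concluded that C4-N2 should be a little shorter than C5-N6.

The energies and geometries come from OrbMol v2, which is a neural network potential. The potential approximates ωB97M-V/def2-TZVPD. Geometries and energies both carry a correction from a small network taught on like steps at the potential's target DFT level. Barriers count from the isolated molecules, as gas-phase electronic energy. The step as a whole has a -75.8 kcal/mol reaction energy, between the separate, relaxed molecules of both sides. The saddle point between the two sides carries an 18.4 kcal/mol barrier. The blind guess of 17.0 kcal/mol for the barrier ended up 1.4 kcal/mol too low. One starting conformer lies behind the barrier.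

The charges and the Wiberg bond orders are those of GFN2-xTB. The saddle point shows C5-N6 with a bond order of 0.28 at the transition state and C4-N2 with a bond order of 0.25. The same structure has C5-C4 with a bond order of 2.51, N6-N7 with a bond order of 1.46 and N7-N2 with a bond order of 2.09. The new bonds of the triazole appear as C5-N6 measuring 1.35 Å in the path's last minimum and C4-N2 measuring 1.36 Å at the product end. At the transition state the optimised structure shows C5-N6 measuring 2.08 Å at the saddle point. The guess of 2.18 Å for C5-N6 ended up 0.10 Å too long. The other forming bond appears as C4-N2 measuring 2.19 Å in the transition structure. On this second distance, the forecast of 2.12 Å for C4-N2 was 0.07 Å too short. The guess that C4-N2 would be shorter than C5-N6 did not hold.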